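`C[C:4]#[CH:6].Clc1cccc([S:3][OH:9])c1>>C[C:4](=[CH2:6])[S@:3](c1cccc(Cl)c1)=[O:9]`

`C[C:4]#[CH:6].C1CCC([S:3][OH:9])C1>>C[C:4](=[CH2:6])[S@:3](C1CCCC1)=[O:9]`

One class holds both reactions shown: taken from left to right as drawn, either one is a syn addition of a sulfenic acid to an alkyne over five centres, giving the vinyl sulfoxide.

The single change between the two reactions is the group on S3: a 3-chlorophenyl ring in the 3-chlorophenyl member, a cyclopentyl ring in the cyclopentyl member. In either member the left-hand side holds two separate molecules. One is the alkyne, with a triple bond between C4 and C6, a methyl group on C4 and a terminal hydrogen on C6. The other is the sulfenic acid, in which S3 is bonded to the changed group and to O9, and O9 carries H9. The right-hand side holds one molecule, the vinyl sulfoxide. In both members C6-H9 forms, C4-S3 forms and O9-H9 breaks. The C6-C4 bond is triple on the left-hand side and double on the right-hand side, and the sulfur-oxygen bond is drawn single on the left-hand side and double on the right-hand side. C6 ends as a terminal methylene carbon. The changed group sits directly on S3 on both sides, through a ring carbon, and S3 is an atom whose bonds change. In the 3-chlorophenyl member the chlorine stands on that ring, one ring carbon removed from the carbon bonded to S3.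

One definition serves both members: right-hand side less left-hand side, taken between the separate, relaxed molecules of the two sides; lower means further towards the negative; at 1.0 kcal/mol or less apart, two reaction energies are too close to call; the four numbers rest on the structures optimised at B3LYP-D3(BJ)/def2-SVP, on which the harmonic frequencies are computed at the same level; neither the level nor the medium changes: each number is a reaction energy at B3LYP-D3(BJ)/def2-SVP in the gas phase; the zero-point-corrected energy of a molecule is its electronic energy together with what its harmonic vibrations hold at absolute zero.

The 3-chlorophenyl member's reaction energy in electronic energy amounts to -24.3 kcal/mol, the cyclopentyl member's to -27.5 kcal/mol, so that the cyclopentyl member lies 3.2 kcal/mol lower.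

For the reaction energy in the zero-point-corrected energy the calculation returns -21.5 kcal/mol for the 3-chlorophenyl member and -24.6 kcal/mol for the cyclopentyl member; the cyclopentyl member's reaction energy is the lower of the two, by 3.1 kcal/mol.

Subtracting the 3-chlorophenyl member's reaction energy from the cyclopentyl member's gives the energy of a formal exchange: the cyclopentyl member's reaction forwards, the 3-chlorophenyl member's backwards.

From electronic energy to the zero-point-corrected energy, +2.8 kcal/mol is the shift of the 3-chlorophenyl member's reaction energy and +2.9 kcal/mol that of the cyclopentyl member's; that takes the difference from -3.2 kcal/mol to -3.1 kcal/mol: a change of 0.1 kcal/mol.

For 217 pairs from 172 reactions of the class, the median shift of a reaction energy is 2.9 kcal/mol in size, the median change of a difference 0.1 kcal/mol; eight in ten differences change by 0.2 kcal/mol or less; for the 144 pairs that can be ranked in electronic energy, the ranking in the zero-point-corrected energy is the same in 143, reversed in none and too close to call in 1; this pair was itself counted.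

For one more pair from the class, estimate the difference in the zero-point-corrected energy by the one in electronic energy; eight times out of ten the two lie within 0.2 kcal/mol; the ranking is kept in 143 of 144 ranked pairs; for a single reaction energy the median shift is 2.9 kcal/mol, two times the difference's 0.1 kcal/mol or more; the counts compare one setting with the other and give no verdict on the harmonic treatment.

Carried over unchanged, this pair's difference would be off by 0.1 kcal/mol, within the 0.2 kcal/mol allowed; the ranking is the same both times: the cyclopentyl member lies lower in electronic energy and in the zero-point-corrected energy.

How often such an estimate holds was counted on some computed cases of the class; for further cases it may hold less often.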